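We begin with what the forecaster had on its board: the structures, the bonds that change, the level, the medium and the question. What it could not see was any length, any energy or any bond order from a calculation. We draw the same thing here: `CC(C)(C)C(=O)[C@H]1C[C@H:3]2[CH:6]=[N:5][C@@H:7]1[N:1]=[N:8]2>>CC(C)(C)C(=O)[C@H]1C[CH:3]=[CH:6][N:5]=[CH:7]1.[N:8]#[N:1]`.

The step drawn here, read from left to right, is a retro-Diels-Alder loss of dinitrogen from the bicyclic adduct of an azine and an alkene.

Let us read the left side slowly. C3 and C7 are the bridgeheads of a bicycle, and three bridges of two atoms each tie them. One bridge is the azo unit, with N8 on C3 and N1 on C7. One is the imine unit of C6 and N5. The third is saturated: a methylene group on C3 and, next to C7, the carbon that bears the tert-butyl ketone. On the right side, C3-N8 and N1-C7 are gone and the two nitrogens have left as dinitrogen. A six-membered ring stays behind. In that ring C3-C6 rises to a double bond, N5-C6 drops to a single bond and C7-N5 rises to a double bond, while in the departing dinitrogen N8-N1 rises to a triple bond.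

Now the forecaster's thinking. The forecaster reasoned that the loss of so stable a product as dinitrogen should bring the transition state early. It expected both breaking bonds to be stretched at the saddle point and N1-C7 to be the longer of the two. The forecaster reasoned that the lone pair of N5 could stabilise partial positive character on C7 as that bond lengthened. It thought that an allowed pericyclic path should keep the barrier down, and it expected the growing conjugation of the product to help.

Now we turn to the calculation, which locates a saddle point with a single imaginary frequency of 512i cm-1. Along the path the bonds change in one stage. Of the stretching of the two breaking bonds in the imaginary mode, C3-N8 makes up 56%.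

Take the bond from C3 to N8. The optimised structures give C3-N8 at 1.51 Å at the reactant end of the path and then C3-N8 at 1.86 Å at the transition state. The forecast of 2.05 Å for C3-N8 was 0.19 Å too long.

For the other breaking bond, the path offers N1-C7 at 1.51 Å at the reactant end of the path and then N1-C7 at 1.80 Å at the transition state. The forecast of 2.15 Å for N1-C7 was 0.35 Å too long. The guess that N1-C7 would be the longer breaking bond did not hold: at the transition state C3-N8 is slightly longer.

We move to the energies, where barriers are counted from the reactant at its lowest located minimum; unless something else is named they are given in electronic energy, in the gas phase, at ωB97M-V/def2-TZVP//B3LYP-D3(BJ)/def2-SVP. Across the whole step the calculation has a reaction energy of -32.8 kcal/mol in electronic energy between the separate, relaxed molecules of the two sides at ωB97M-V/def2-TZVP//B3LYP-D3(BJ)/def2-SVP in the gas phase.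

How high is the saddle point? On the geometries optimised at B3LYP-D3(BJ)/def2-SVP, the saddle point's and those of the minima on both sides, the barrier in electronic energy above the reactant at its lowest located minimum in the gas phase comes to 8.0 kcal/mol at B3LYP-D3(BJ)/def2-SVP, 7.8 kcal/mol at B3LYP-D3(BJ)/6-31G(d), 13.1 kcal/mol at ωB97X-D/def2-SVP, 11.7 kcal/mol at ωB97X-D/def2-TZVP and 11.6 kcal/mol at ωB97M-V/def2-TZVP. The blind forecast of 19.0 kcal/mol for the barrier in electronic energy above the reactant at its lowest located minimum at ωB97M-V/def2-TZVP//B3LYP-D3(BJ)/def2-SVP in the gas phase was 7.4 kcal/mol too high.

Last, we ask how far the electrons have moved at the saddle point. Here the bond orders are of Wiberg's kind, in the IAO basis and the charges are IAO charges, at B3LYP-D3(BJ)/def2-SVP. The breaking bonds carry a C3-N8 bond order of 0.56 at the transition state and an N1-C7 bond order of 0.58. Among the bonds that stay, the calculation has an N8-N1 bond order of 2.34, a C3-C6 bond order of 1.25 and a C7-N5 bond order of 1.28. The ring also holds an N5-C6 bond order of 1.57.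

C3-N8 has covered 41% of the way to its product bond order, and N1-C7 has covered 38% of the way to its product bond order. On average the two breaking bonds stand at 39% of their change in bond order. At the transition state, C3-N8 and N1-C7 are about equally far along.

Where on the path does that place the saddle point? The blind forecast that the transition state would be early holds: the transition state is early.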